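In the diene `[CH2:4]=[CH:1]/[CH:5]=[CH:9]/[N+](=O)[O-]` the nitro group sits on C9, one terminus of the four-carbon chain, while the other terminus, C4, is an unsubstituted methylene end. The two inner carbons, C5 and C1, carry only hydrogen. The partner `C[N:7]=[O:6]` offers a nitrogen-oxygen double bond whose nitrogen, N7, bears a methyl group and whose oxygen, O6, bears nothing.

The product `C[N:7]1[CH2:4][CH:1]=[CH:5][C@@H:9]([N+](=O)[O-])[O:6]1` tells which ends meet. C4-N7 forms and C9-O6 forms, so the oxygen ends up on the carbon that holds the nitro group and the nitrogen on the methylene end. Within the carbon chain, C4-C1 drops to a single bond, C5-C9 drops to a single bond, and C1-C5 rises to a double bond. N7-O6 drops to a single bond and remains as a link of the new heterocycle. At the saddle point the reacting atoms form a ring of six atoms, and the approach is endo. The geometries of the saddle point and of the minima on both sides were optimised at B3LYP-D3(BJ)/def2-SVP in the gas phase; the other levels enter as single points on those structures.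

Two questions remain open for this case. How high is the barrier, and by how much does the number differ when the energy is evaluated at another level? As a convention for what comes next, barriers are counted from the separated molecules; unless something else is named they are given in electronic energy, in the gas phase, at B3LYP-D3(BJ)/def2-SVP.

The shifts are taken in order of basis set. With the first of the two single-point levels, in electronic energy in the gas phase, the change from B3LYP-D3(BJ)/def2-SVP to M06-2X/6-31G(d)//B3LYP-D3(BJ)/def2-SVP raises the barrier, counted from the separated molecules, by 5.0 kcal/mol. With the second, in electronic energy in the gas phase, the change from B3LYP-D3(BJ)/def2-SVP to M06-2X/6-311+G(d,p)//B3LYP-D3(BJ)/def2-SVP raises the barrier, counted from the separated molecules, by 6.5 kcal/mol.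

The barriers themselves come in the same order. For the geometry's own level the calculation yields a barrier of 2.8 kcal/mol in electronic energy above the separated molecules at B3LYP-D3(BJ)/def2-SVP in the gas phase. The first single point gives a barrier of 7.8 kcal/mol in electronic energy above the separated molecules at M06-2X/6-31G(d)//B3LYP-D3(BJ)/def2-SVP in the gas phase. The second single point returns a barrier of 9.3 kcal/mol in electronic energy above the separated molecules at M06-2X/6-311+G(d,p)//B3LYP-D3(BJ)/def2-SVP in the gas phase.

What is shown for the energy of the ring closure as a whole is again tied to each level. The optimisation level has a reaction energy of -37.8 kcal/mol in electronic energy between the separate, relaxed molecules of the two sides at B3LYP-D3(BJ)/def2-SVP in the gas phase. Next stands a reaction energy of -43.4 kcal/mol in electronic energy between the separate, relaxed molecules of the two sides at M06-2X/6-31G(d)//B3LYP-D3(BJ)/def2-SVP in the gas phase. The series closes with a reaction energy of -39.9 kcal/mol in electronic energy between the separate, relaxed molecules of the two sides at M06-2X/6-311+G(d,p)//B3LYP-D3(BJ)/def2-SVP in the gas phase.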